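A: Start with the groups next to the iron in this step. `c1ccc(CCCCC[C:7](c2nc3ncccc3s2)=[O:6])cc1.[FeH2:5]<-1<-2(<-[C-]#[O+])<-[P:2](CC[NH:4]1CC[P:8]2(C(C)C)C(C)C)(C(C)C)C(C)C>>[FeH+:5]<-1<-2(<-[P:8](C(C)C)(CC[NH:4]1CC[P:2]2(C(C)C)C(C)C)C(C)C)<-[C-]#[O+].c1ccc(CCCCC[C@H:7](c2nc3ncccc3s2)[O-:6])cc1`

B: At the start Fe5 bears carbon monoxide and an amine pincer with two diisopropylphosphino arms. Hydrides H5a and H5b sit on Fe5 as well, and N4 carries H4. Arrows in the drawing mark ligands that give both electrons of the bond.

A: And the partner?

B: It is a ketone: C7 carries O6, a thiazole ring fused to a pyridine ring, and a chain of methylene groups ending in a phenyl ring. At the start the two molecules make up one complex.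

A: Which bonds change?

B: As the drawing has it, C7-H5a forms while Fe5-H5a breaks. What happens here is the shift of a hydride from a pincer complex of iron to a carbonyl group, as far as the ion pair.

A: How were the structures computed?

B: The coordinates and energies were produced by a neural network potential, OrbMol v2. All three points were computed with paired spins, as a singlet. This is a single step of the cycle, from a complex treated as already formed. Next comes the forecast.

A: The forecaster had the structures, the type of step, the method and a remark on the start, and no number. The forecaster reasoned that H5a, with H5b and the electron-rich phosphine arms around it, was strongly hydridic and only weakly held on Fe5, despite some withdrawal by the carbon monoxide. It judged C7 a good acceptor, since the electron-poor fused ring made that carbon more electrophilic and helped carry the negative charge building on O6. The long chain with its phenyl ring it set aside as a spectator. The main cost, in its view, was charge separation in the gas phase, with nothing around the ions to help. It counted on H4 on N4 to hydrogen-bond to O6 ever more strongly as the alkoxide formed, and on the vacant site of the cationic iron, steadied by H5b, to offset part of the cost. From this it foresaw a modest barrier and a mildly uphill product. With the step slightly uphill, it placed the saddle point somewhat late, with H5a moderately stretched from Fe5 and the forming bond to C7 still long.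

B: Now the calculation. OrbMol v2 imitates ωB97M-V/def2-TZVPD; a small network taught at this level on like steps corrected the electronic energies.

A: And the barrier?

B: Gas-phase electronic energy is meant, counted from the starting form. The step takes a climb of 8.2 kcal/mol to the saddle point. The start is one located arrangement of the partners, in one conformer, which need not be the lowest. On the barrier the forecaster gave 9.0 kcal/mol, which is 0.8 kcal/mol too high. Counted from the start, the final form is 1.4 kcal/mol higher. The guess for end minus start, 4.0 kcal/mol, came out 2.6 kcal/mol too high. The ion pair then faces an activation barrier of 6.8 kcal/mol for the way back. Electronic energies include no zero-point energy, while a hydrogen moves in this step.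

A: What does the saddle point look like?

B: C7-H5a is 1.66 Å at the saddle point. On C7-H5a at the saddle the forecaster gave 1.55 Å, which is 0.11 Å too short. Fe5-H5a is 1.69 Å in the transition state. For Fe5-H5a in the transition state the guess came to 1.68 Å, 0.01 Å too short. At the saddle point O6···H4 stands at 2.05 Å, and N4-H4 is 1.02 Å at the saddle point. O6-C7 reads 1.25 Å at the saddle point. At the saddle point Fe5-H5b stands at 1.53 Å, and at the saddle point Fe5-N4 comes to 2.07 Å. Fe5-P2 reads 2.23 Å at the saddle point, and at the saddle point Fe5-P8 reads 2.19 Å.

A: What holds the ions after the step?

B: At the end H4 is still on N4 and holds O6, and the two ions lie together as a pair. At the end H5a still bridges to Fe5, though the drawing shows no bond. No bond lengths are given for the start and the end, as too few were checked.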